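`C[C:3](C)([C:7]#[CH:6])[O:4][S@:9](=O)C1CCC1`

Look at the ring of five atoms in which the bonds change, C3, O4, S9, C6 and C7, in this reaction: `C[C:3](C)([C:7]#[CH:6])[O:4][S@:9](=O)C1CCC1>>C[C:3](C)=[C:7]=[CH:6][S:9](=O)(C1CCC1)=[O:4]`. The step drawn here, read from left to right, is a [2,3] rearrangement of a propargyl sulfinate to an allenyl sulfone. Follow the ring around with me. C3 carries two methyl groups and the triple bond that runs from C7 to the terminal C6, and it is tied through O4 to S9. S9 also holds a second oxygen and a cyclobutyl group. To reach the product, C6-S9 forms and C3-O4 breaks. C7-C3 rises to a double bond, C6-C7 drops to a double bond, and O4-S9 rises to a double bond.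

So what does this rearrangement cost? And when you quote that cost, which number do you mean? There is one saddle point, yet you can give its barrier in several kinds of energy and count it from different places. Let us fix our terms. In what follows, here the level is ωB97M-V/def2-TZVP//B3LYP-D3(BJ)/def2-SVP in the gas phase, energies are told in electronic energy and a barrier is measured from the reactant at its lowest located minimum, save where something else is named. The calculation finds a barrier that comes to 31.0 kcal/mol above the reactant at its lowest located minimum, in electronic energy at ωB97M-V/def2-TZVP//B3LYP-D3(BJ)/def2-SVP in the gas phase.

Now walk through the kinds of energy. Zero-point energy comes first, and with it you reach a barrier that comes to 29.8 kcal/mol above the reactant at its lowest located minimum, in electronic energy with zero-point energy at ωB97M-V/def2-TZVP//B3LYP-D3(BJ)/def2-SVP in the gas phase. What is the enthalpy of activation? It is the difference in heat content between the saddle point and the reactant at a given temperature. For this step you find a barrier that comes to 29.6 kcal/mol above the reactant at its lowest located minimum, in enthalpy at ωB97M-V/def2-TZVP//B3LYP-D3(BJ)/def2-SVP in the gas phase. Go on to free energy and you arrive at a barrier that comes to 30.6 kcal/mol above the reactant at its lowest located minimum, in free energy (harmonic, 1 atm) at ωB97M-V/def2-TZVP//B3LYP-D3(BJ)/def2-SVP in the gas phase. Next, treat the low modes differently, and the calculation has a barrier that comes to 30.3 kcal/mol above the reactant at its lowest located minimum, in free energy (low modes after Grimme, 1 atm) at ωB97M-V/def2-TZVP//B3LYP-D3(BJ)/def2-SVP in the gas phase. What about the standard state? The harmonic treatment gives a barrier that comes to 30.6 kcal/mol above the reactant at its lowest located minimum, in free energy (harmonic, 1 M) at ωB97M-V/def2-TZVP//B3LYP-D3(BJ)/def2-SVP in the gas phase. The low-mode treatment gives a barrier that comes to 30.3 kcal/mol above the reactant at its lowest located minimum, in free energy (low modes after Grimme, 1 M) at ωB97M-V/def2-TZVP//B3LYP-D3(BJ)/def2-SVP in the gas phase.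

From where do we count? There is just one reactant molecule here, so you have no pair of partners to separate and no complex to consider. The path does have an end of its own to count from, and there you read a barrier that comes to 31.0 kcal/mol above the minimum at the reactant end of the path, in electronic energy at ωB97M-V/def2-TZVP//B3LYP-D3(BJ)/def2-SVP in the gas phase.

And where does the step lead? The step shows a reaction energy that comes to -2.0 kcal/mol between the minima at the two ends of the path, in electronic energy at B3LYP-D3(BJ)/def2-SVP in the gas phase. It also shows a reaction energy that comes to -13.5 kcal/mol between the minima at the two ends of the path, in electronic energy at ωB97M-V/def2-TZVP//B3LYP-D3(BJ)/def2-SVP in the gas phase.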